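The question: for the reaction `C/[CH:8]=[CH:5]\N.C[CH:1](O)[OH:7]>>C[C:1](O)=[O:7].C[CH2:8][CH2:5]N`, how high is the barrier at each level of theory applied to its saddle point, and how far do those numbers differ?

In `C/[CH:8]=[CH:5]\N`, a double bond joins C5 and C8; C5 carries the amino group and C8 carries a methyl group. In `C[CH:1](O)[OH:7]`, C1 carries a methyl group, a hydroxyl group, the hydrogen H1 and the oxygen O7, and O7 carries the hydrogen H7. In the products, H1 ends on C5 and H7 ends on C8. Two bonds form, H1-C5 and H7-C8, and two break, C1-H1 and O7-H7. C5-C8 drops to a single bond, and C1-O7 rises to a double bond. At the saddle point, the reacting atoms C1, H1, C5, C8, H7 and O7 form a ring of six atoms.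

The saddle point and the minima on both sides were optimised at B3LYP-D3(BJ)/def2-SVP in the gas phase. Two further levels, B3LYP/def2-SVP and M06-2X/def2-TZVP, are single points on those geometries. How high is the barrier at each of the three levels? How large is the energy gap between the two sides of the reaction? What shift separates each single point from the level of the geometry?

Throughout, barriers are counted from the separated molecules; unless something else is named they are given in electronic energy, in the gas phase, at B3LYP-D3(BJ)/def2-SVP. The step has a barrier of 23.2 kcal/mol in electronic energy above the separated molecules at B3LYP-D3(BJ)/def2-SVP in the gas phase. Among the single points, the calculation yields a barrier of 28.5 kcal/mol in electronic energy above the separated molecules at B3LYP/def2-SVP//B3LYP-D3(BJ)/def2-SVP in the gas phase. The remaining single point gives a barrier of 34.9 kcal/mol in electronic energy above the separated molecules at M06-2X/def2-TZVP//B3LYP-D3(BJ)/def2-SVP in the gas phase.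

Now the two sides of the reaction. The optimised molecules have a reaction energy in electronic energy between the separate, relaxed molecules of the two sides at B3LYP-D3(BJ)/def2-SVP in the gas phase that comes to -24.9 kcal/mol. The first single point yields a reaction energy in electronic energy between the separate, relaxed molecules of the two sides at B3LYP/def2-SVP//B3LYP-D3(BJ)/def2-SVP in the gas phase that comes to -24.8 kcal/mol. The second gives a reaction energy in electronic energy between the separate, relaxed molecules of the two sides at M06-2X/def2-TZVP//B3LYP-D3(BJ)/def2-SVP in the gas phase that comes to -22.1 kcal/mol.

Last come the shifts of the barrier. Set against B3LYP-D3(BJ)/def2-SVP, B3LYP/def2-SVP//B3LYP-D3(BJ)/def2-SVP raises the barrier, counted from the separated molecules, by 5.3 kcal/mol, both in electronic energy in the gas phase. For the remaining single point, set against B3LYP-D3(BJ)/def2-SVP, M06-2X/def2-TZVP//B3LYP-D3(BJ)/def2-SVP raises the barrier, counted from the separated molecules, by 11.7 kcal/mol, both in electronic energy in the gas phase.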